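`CC(C)[C:5]([O:6][CH2:9][CH:4]=[CH2:3])=[S:8]>>CC(C)[C:5](=[O:6])[S:8][CH2:3][CH:4]=[CH2:9]`

`COC[C:5]([O:6][CH2:9][CH:4]=[CH2:3])=[S:8]>>COC[C:5](=[O:6])[S:8][CH2:3][CH:4]=[CH2:9]`

Each of the two reactions drawn here, read from left to right, is a [3,3] rearrangement of an O-allylic thiono compound to the S-allylic thiolo compound, drawn as one step.

The single change between the two structures lies in the group on C5: an isopropyl group in the isopropyl member, a methoxymethyl group in the methoxymethyl member. Each reactant has C5 joined to S8 by a double bond and to O6 by a single bond, and O6 carries the allyl chain C9, C4, C3, with its double bond between C4 and C3. In both reactions S8-C3 forms and O6-C9 breaks. C5-O6 rises to a double bond and S8-C5 drops to a single bond; C9-C4 rises to a double bond and C4-C3 drops to a single bond. C5 is an end of neither the forming nor the breaking bond, and the varied group therefore sits next to the two atoms, O6 and S8, that lose and gain a bond. Each product is the thiolo compound, with the allyl chain attached to S8 through C3.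

The energies at both levels rest on the geometries optimised at B3LYP-D3(BJ)/def2-SVP; for either member a barrier is the height above the reactant at its lowest located minimum; which barrier is the lower is said only for gaps over 1.0 kcal/mol; every barrier below is an electronic energy in the gas phase. The members are compared by their chair transition states, and the boat ones are left out.

The isopropyl member comes to a barrier of 30.1 kcal/mol at B3LYP-D3(BJ)/def2-SVP, the methoxymethyl member to one of 28.8 kcal/mol, a gap of 1.3 kcal/mol with the methoxymethyl member as the lower.

At B3LYP-D3(BJ)/def2-TZVP the barrier is 28.2 kcal/mol for the isopropyl member and 27.0 kcal/mol for the methoxymethyl member: the two lie 1.2 kcal/mol apart, and the methoxymethyl member has the lower barrier.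

With the change of level the isopropyl member's barrier moves by -1.9 kcal/mol and the methoxymethyl member's by -1.8 kcal/mol; the methoxymethyl member's barrier less the isopropyl member's makes a gap of -1.3 kcal/mol before the change and of -1.2 kcal/mol after, a move of 0.1 kcal/mol.

For the 155 pairs counted in this class, which 135 reactions make up, a barrier's move has a median size of 1.4 kcal/mol, a gap's move one of 0.4 kcal/mol, and eight of ten gaps move by no more than 0.8 kcal/mol; the order that is called at B3LYP-D3(BJ)/def2-SVP, in 83 pairs, stands at B3LYP-D3(BJ)/def2-TZVP in 67, is turned round in none and is too close to call in 16; this pair is among those counted.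

With a further pair of the class in view, the estimate of the gap at B3LYP-D3(BJ)/def2-TZVP is the gap at B3LYP-D3(BJ)/def2-SVP, to within 0.8 kcal/mol in eight cases of ten; a single barrier is another matter: its median move, 1.4 kcal/mol, is at least twice the gap's, 0.4 kcal/mol; what is counted is what the change of level does to a pair's gap, not the error of either level.

Worked on this pair: a move of 0.1 kcal/mol, within the allowance of 0.8 kcal/mol; the pair's order holds: the methoxymethyl member has the lower barrier at B3LYP-D3(BJ)/def2-SVP and at B3LYP-D3(BJ)/def2-TZVP.

How often such an estimate holds was counted on some computed cases of the class; for further cases it may hold less often.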